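In `C[CH:1](/[CH:7]=[NH+:5]/[CH-:8]O)[CH3:9]` the carbon C1 bears two methyl groups, one of them C9, and one hydrogen, and it is joined to C7. C7 is doubly bonded to the positively charged nitrogen N5, which carries one hydrogen. On the other side of N5 sits C8, drawn with a negative formal charge, with a hydroxyl group and one hydrogen on it. The chain of reacting atoms thus runs C9, C1, C7, N5, C8, with a formal cation and a formal anion next to each other.

The product `C/[CH:1]=[CH:7]\[NH:5][CH:8](O)[CH3:9]` has the same atoms in another order of attachment. The methyl carbon C9 now stands on C8, so C8-C9 forms, while C9-C1 breaks. C8 ends as a neutral carbon with four single bonds: to N5, to the hydroxyl oxygen, to C9 and to a hydrogen. C1, left with one methyl group and one hydrogen, closes its valence toward its neighbour, and C7-C1 rises to a double bond. N5 is neutral in the product and holds single bonds to C7 and to C8. The whole event is the transfer of a methyl group from one end of the chain to the other, written as `C[CH:1](/[CH:7]=[NH+:5]/[CH-:8]O)[CH3:9]>>C/[CH:1]=[CH:7]\[NH:5][CH:8](O)[CH3:9]`.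

The saddle point of this methyl shift and the minima on both sides of it were optimised at B3LYP-D3(BJ)/def2-SVP; all other levels are single points on these structures. Three questions are open. How high is the barrier of a step in which a carbon-carbon bond is given up for another? How does the number read at each of the other levels? What part of it belongs to the dispersion term?

For the energies, what follows is electronic energy at B3LYP-D3(BJ)/def2-SVP in the gas phase wherever nothing else is named, with each barrier counted from the minimum at the reactant end of the path. On the geometry's own level the methyl transfer has a barrier in electronic energy above the minimum at the reactant end of the path at B3LYP-D3(BJ)/def2-SVP in the gas phase that comes to 55.9 kcal/mol. The single point that leaves the dispersion term out yields a barrier in electronic energy above the minimum at the reactant end of the path at B3LYP/def2-SVP//B3LYP-D3(BJ)/def2-SVP in the gas phase that comes to 58.2 kcal/mol. Next in the series of levels comes a barrier in electronic energy above the minimum at the reactant end of the path at M06-2X/def2-TZVP//B3LYP-D3(BJ)/def2-SVP in the gas phase that comes to 56.6 kcal/mol. The remaining single point returns a barrier in electronic energy above the minimum at the reactant end of the path at ωB97M-V/def2-TZVP//B3LYP-D3(BJ)/def2-SVP in the gas phase that comes to 55.1 kcal/mol.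

The reaction energies are taken in the same order. The step from the charged chain to the neutral product has a reaction energy in electronic energy between the minima at the two ends of the path at B3LYP-D3(BJ)/def2-SVP in the gas phase that comes to -36.0 kcal/mol. The calculation then finds a reaction energy in electronic energy between the minima at the two ends of the path at B3LYP/def2-SVP//B3LYP-D3(BJ)/def2-SVP in the gas phase that comes to -36.3 kcal/mol. The two remaining levels give a reaction energy in electronic energy between the minima at the two ends of the path at M06-2X/def2-TZVP//B3LYP-D3(BJ)/def2-SVP in the gas phase that comes to -41.0 kcal/mol and a reaction energy in electronic energy between the minima at the two ends of the path at ωB97M-V/def2-TZVP//B3LYP-D3(BJ)/def2-SVP in the gas phase that comes to -42.4 kcal/mol.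

Now the shifts of the barrier against the geometry's own level. As for the dispersion term, at B3LYP-D3(BJ)/def2-SVP, in electronic energy, the D3(BJ) dispersion term lowers the barrier, counted from the minimum at the reactant end of the path, by 2.3 kcal/mol. In electronic energy in the gas phase, the change from B3LYP-D3(BJ)/def2-SVP to M06-2X/def2-TZVP//B3LYP-D3(BJ)/def2-SVP moves the barrier, counted from the minimum at the reactant end of the path, by 0.8 kcal/mol, which counts as about the same. In electronic energy in the gas phase, the change from B3LYP-D3(BJ)/def2-SVP to ωB97M-V/def2-TZVP//B3LYP-D3(BJ)/def2-SVP moves the barrier, counted from the minimum at the reactant end of the path, by 0.8 kcal/mol, which counts as about the same.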